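How far along its path does the saddle point of this step lie, and where does that stand among steps of the same class?

Start at the reactant end of the path, where every bond is still as drawn, and read the whole step from there: `C[C@@H:3]1[CH2:1][C:6](c2ccoc2)=[N:5]1>>C/[CH:3]=[N:5]\[C:6](c1ccoc1)=[CH2:1]`.

The step drawn here, read from left to right, is a four-electron ring opening of a 1-azetine.

Take the reactant, `C[C@@H:3]1[CH2:1][C:6](c2ccoc2)=[N:5]1`, atom by atom. It holds a ring of four atoms, three carbons and one nitrogen, and that ring has one double bond in it. C1 is a methylene carbon with two hydrogens, and it links C3 to C6. C3 is a saturated carbon bearing one hydrogen and a methyl group, bonded to C1 and to N5, and it is the one stereocentre of the molecule. C6 bears no hydrogen. Its substituent is a furan ring, joined through a ring carbon that has no bond to the furan oxygen. N5 bears no hydrogen or other group: it has a double bond to C6 and a single bond to C3.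

So the reacting atoms carry the following: two hydrogens on C1, a methyl group and a hydrogen on C3, the furan ring on C6, and nothing beyond its two ring neighbours on N5.

Now compare the two drawings. C1-C3 breaks, and it is the one bond in the step that breaks. No new pair of atoms becomes bonded. The other three bonds of the ring stay in place and change their order: C1-C6 rises to a double bond, N5-C3 rises to a double bond, and C6-N5 drops to a single bond.

That gives the product, `[CH2:1]=[C:6](/[N:5]=[CH:3]\C)c1ccoc1`, an open chain in which the four reacting atoms run in the sequence C3, N5, C6, C1. C1 is now a methylene end, doubly bonded to C6. C6 still bears the furan ring. C3 still bears its methyl group and its hydrogen, and it is now doubly bonded to N5, so the stereocentre of the reactant is gone. No bond of the furan ring stands among those that change. No atom joins or leaves: reactant and product are isomers.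

At B3LYP-D3(BJ)/def2-SVP in the gas phase: electronic energies, counted from the minimum at the reactant end of the path; a bond's progress is the share made of its change in Wiberg bond order between the path's two ends.

The barrier comes to 37.6 kcal/mol, the reaction energy to -4.1 kcal/mol.

The saddle point in numbers: C1-C3 2.16 Å (bond order 0.54).

There the breaking bond has come 47% of its way; in its class, 284 steps computed alike, the median is 46% and eight of ten lie between 44% and 50%: this step lies inside that span.

Halved at the median of their reaction energies, -6.2 kcal/mol, these steps show a median of 45% at the saddle points of the more downhill half and of 47% in the other half: in this class the bonds have come less far at the saddle points of the more downhill steps; this step is of the less downhill half.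

Over 87 classes computed alike the classes' saddle points lie at a median of 27% in the most downhill third of the classes, by their median reaction energies (-107.9 kcal/mol to -31.5 kcal/mol), of 39% in the middle third and of 51% in the third at the uphill end (-9.5 kcal/mol to +39.7 kcal/mol); this step's class, at -6.2 kcal/mol, stands in the last third; for related steps textbooks know this direction, the more downhill the earlier the saddle point, as the Hammond postulate.

Eight of ten or more of the steps of this step's class keep within 4 points of its median; allow for as much on a next step of the class; less far the more downhill that next step is.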